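`C[C:2]1=[C:1](Br)[C:4](=O)[C:7](=[O:6])[N:3]1C`

In the ring on the left of the reaction, a methyl group sits on N3 and a second methyl group on C2. A bromine sits on C1, next to C2. C4 bears a carbonyl oxygen, and C7 bears another, O6. With its labels the step is `C[C:2]1=[C:1](Br)[C:4](=O)[C:7](=[O:6])[N:3]1C>>C/[C:2]([C:1](Br)=[C:4]=O)=[N:3]\C.[C-:7]#[O+:6]`.

As drawn, from left to right, this step is a loss of carbon monoxide from a pyrrole-2,3-dione to an imidoylketene.

What is the reactant? It is a five-membered ring of four carbons and one nitrogen. N3 is bonded to C2 and to C7, so the ring nitrogen stands between the carbon with the methyl group and a carbonyl carbon. C2 and C1 are joined by the ring's one carbon-carbon double bond. C1 is bonded to C4, and C4 to C7, by single bonds, so the two carbonyl carbons are neighbours.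

Which bonds break? N3-C7 breaks, and C7-C4 breaks. These are the two ring bonds at C7, so the ring opens and C7 leaves the molecule with O6 attached. C7-O6 rises to a triple bond, and the second product is carbon monoxide, with a formal negative charge on C7 and a formal positive charge on O6.

What do the remaining atoms form? The product is an open chain of N3, C2, C1, C4 and the oxygen on C4. N3-C2 rises to a double bond, which gives N3 a methyl group and a double bond to C2. C1-C2 drops to a single bond, and C1 still bears its bromine. C4-C1 rises to a double bond, so C4, with its oxygen, is now a ketene carbon, doubly bonded on both sides. C2 still bears its methyl group.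

Geometries from B3LYP-D3(BJ)/def2-SVP; on them electronic energies in the gas phase, barriers from the reactant at its lowest located minimum. Between B3LYP-D3(BJ)/def2-SVP and ωB97M-V/def2-TZVP this step's barrier moves by -2.7 kcal/mol: from 50.7 kcal/mol to 48.0 kcal/mol. Among the 84 steps of its class computed alike the median move is -2.6 kcal/mol; between -3.9 kcal/mol and -1.6 kcal/mol lie eight of ten: this step lies inside that span. In eight of ten or more of these steps the class's median, added to the barrier at B3LYP-D3(BJ)/def2-SVP, gave the barrier at ωB97M-V/def2-TZVP to within 1.3 kcal/mol: on a next step of the class computed alike allow for that much. This step's own sum, 48.1 kcal/mol, misses its barrier at ωB97M-V/def2-TZVP by 0.1 kcal/mol: within the allowance.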